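`OC[C:12]1([CH2:9]O)[O:8][CH2:2]1>>OC[C-:12]=[O+:8][CH2:2][CH2:9]O` is the first reaction, and `C/[C:6]([CH:11]=O)=[C:7](\C)N>>C[CH:6]1[C:11](=O)[C:7]1(C)N` is the second. How close do the barrier for opening the epoxide with its two hydroxymethyl groups and the barrier for closing the unsaturated amino aldehyde to a cyclopropanone stand to each other, at the start of the series of energies and at its end?

Take the left side of the first reaction. The molecule is an epoxide: a ring of three atoms, C12, O8 and C2. C2 is the methylene carbon of the ring and bears two hydrogens. C12 is the other ring carbon and bears no hydrogen at all. Its two outside positions hold two hydroxymethyl groups, one through C9 and one through an unlabelled carbon. Each of these groups carries a hydroxyl oxygen at its end, which gives the molecule three oxygens: the ring oxygen O8 and two hydroxyl oxygens. Counting the bonds to hydrogen off the drawing gives two on C2, two on C9, two on the unlabelled carbon and one on each hydroxyl oxygen, eight in all.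

Now the right side of the same drawing. The ring is gone and an open chain stands in its place. Read along it from the unlabelled hydroxymethyl group: its carbon sits on C12, C12 sits on O8, O8 on C2, C2 on C9, and C9 holds its hydroxyl group on both sides of the drawing. C12-C2 breaks, and the ring is open. C12-C9 breaks, and the hydroxymethyl group of C9 comes away from C12. C9-C2 forms, and the same group now stands on C2. C12-O8 rises to a double bond. The drawing marks C12 with a formal minus charge and O8 with a formal plus charge, charges that the left side lacks. C12 ends with two neighbours, the unlabelled carbon and O8. The eight bonds to hydrogen stand on the same atoms on both sides.

The left side of the second reaction holds an open chain with no ring in it. Its centre is a carbon-carbon double bond between C6 and C7. C6 bears a methyl group and an aldehyde group. The aldehyde carbon is C11, which holds the carbonyl oxygen and the hydrogen H11. C7 bears a methyl group and an amino group. An aldehyde group and an amino group stand on the two carbons of one double bond. Counted the same way, the bonds to hydrogen come to three on each methyl group, two on the nitrogen and one on C11, nine in all.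

On the right side the chain has given way to a ring of three carbons: C6, C11 and C7. C7-C11 forms, and the ring closes. C11-H11 breaks and C6-H11 forms, which carries H11 from the aldehyde carbon over to C6. C7-C6 drops to a single bond. C11 keeps its oxygen in a carbonyl group, now inside the ring, and the product is a cyclopropanone. C6 bears its methyl group and the former H11, and C7 bears its methyl group and its amino group. Neither side of the drawing carries a formal charge.

Side by side, the two drawings have a few things in common. Each starts from one neutral molecule of seven heavy atoms and ends as one molecule. Each has a ring of three atoms at one of its ends: the epoxide gives such a ring up, and the amino aldehyde builds one. In each, four bonds change, and one of them changes between single and double.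

The tallies part ways. Opening the epoxide forms one bond and breaks two; closing the amino aldehyde forms two bonds and breaks one. The heavy atoms differ too: four carbons and three oxygens in the first reaction, five carbons, a nitrogen and an oxygen in the second. The group that wanders in the epoxide is a hydroxymethyl group, and the atom that wanders in the amino aldehyde is one hydrogen. The first product carries formal charges, the second none. In much else the two differ, and the drawings show it.

Read off both drawings, in the second reaction a hydrogen is among the atoms whose bonds form or break, in the first reaction none is; both start from one molecule and end as one; the two are paired because their electronic barriers lie within 5.0 kcal/mol, their heavy atoms within three, they share no molecule and are not of one class.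

Each barrier is counted from the minimum at the reactant end of the path; all stand at ωB97M-V/def2-TZVP on geometries from B3LYP-D3(BJ)/def2-SVP in the gas phase. Temperature 298.15 K; zero-point and thermal terms from a frequency calculation at B3LYP-D3(BJ)/def2-SVP.

The barrier of the first reaction, kind by kind, in kcal/mol: 98.4 (electronic energy), 95.8 (with zero-point energy), 95.9 (enthalpy), 95.7 (free energy, harmonic, 1 atm), 95.8 (free energy, low modes after Grimme, 1 M).

From electronic energy to free energy, the second reaction's barrier in kcal/mol reads 99.1 (electronic energy), 95.2 (zero-point energy added), 95.1 (enthalpy), 95.4 (free energy, harmonic, 1 atm), 95.4 (free energy, low modes after Grimme, 1 M).

Back on the left sides of the two drawings, the epoxide and the amino aldehyde each stand alone.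

From 1 atm to 1 M neither free-energy barrier moves: in each reaction one species becomes one saddle point. The low modes' treatment after Grimme moves the first reaction's barrier by about 0.0 and the second's by about 0.0 kcal/mol in the last step, apart from the standard state.

The two barriers lie within 1.0 kcal/mol of each other at both ends of the series, in electronic energy and in free energy (low modes after Grimme, 1 M). Zero-point energy changes the first reaction's barrier less the second's by +1.3, the step to enthalpy by +0.2, the step to free energy by -0.5 and the last step by +0.1 kcal/mol: +1.1 kcal/mol in all, from -0.7 kcal/mol in electronic energy to +0.4 kcal/mol in free energy (low modes after Grimme, 1 M); a plus raises the first reaction's barrier against the second's. Of the four steps zero-point energy moves the gap most; in 74 of every 100 pairs of this kind (a hydrogen at the changing bonds in one reaction alone; both from one molecule to one) drawn as this one is, computed alike, in which one step leads at all, the same step leads. With zero-point energy the second reaction's barrier changes by -3.9 and the first reaction's by -2.6 kcal/mol: the lower step, by 1.3 kcal/mol, is the second reaction's.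

In the second reaction as drawn, C11-H11 breaks at the aldehyde end of the chain, where C11 holds its oxygen and H11. The first reaction has eight modes above 2,500 cm-1 in the reactant and eight at the saddle point; the second has nine and eight; in both the first count equals the number of bonds to hydrogen atoms; the second reaction has one such mode fewer at its saddle point and one bond to hydrogen that breaks, C11-H11; the first reaction has none fewer and none that breaks.

Taking the stretches of bonds to hydrogen apart from everything else, the first reaction's zero-point step has -0.1 from the modes above 2,500 cm-1 and -2.5 kcal/mol from all other modes together, the second's -4.6 and +0.7 kcal/mol: the part of the modes above 2,500 cm-1 is the lower in the second reaction, by 4.5 kcal/mol.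

For the epoxide and the amino aldehyde, the zero-point step is the lower where a hydrogen is among the atoms whose bonds form or break, as in 79 of 100 pairs of this kind; here every pair of the kind is counted, whichever step leads, and only the two zero-point steps are compared. In the second reaction one stretch of a bond to hydrogen, a mode above 2,500 cm-1, is there in the reactant and not at the saddle point: that of the bond that breaks; its zero-point energy comes off the barrier; the modes above 2,500 cm-1 put 4.5 kcal/mol between the two zero-point steps, and all other modes together take back 3.2 kcal/mol of it.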